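The groups at the reacting atoms can be read off the reaction as drawn, `[CH:8]#[N+:4][NH-:9].C[C:5](CO)=[CH2:6]>>C[C@:5]1(CO)[CH:8]=[N:4][NH:9][CH2:6]1`. The step drawn here, read from left to right, is a 1,3-dipolar cycloaddition of a nitrile imine to an alkene. The nitrile imine `[CH:8]#[N+:4][NH-:9]` is a chain of three atoms, C8, N4 and N9. C8 bears one hydrogen and is joined to N4 by a triple bond. N4 carries a formal positive charge and bears no substituent. N9 carries a formal negative charge and bears one hydrogen. Hydrogen is thus the one substituent drawn on each end of the chain. The alkene `[CH2:6]=[C:5](C)CO` carries no formal charge, and its double bond joins C5 and C6. C5 bears a methyl group and a hydroxymethyl group. C6 is a methylene end with two hydrogens. The hydroxyl group stands outside the set of bonds that change. Across the two molecules, C8 pairs with C5, the carbon that holds both substituents, and N9 pairs with C6, the methylene end. Two bonds form, C8-C5 and N9-C6. The C5-C6 double bond drops to a single bond, and the C8-N4 triple bond drops to a double bond. At the saddle point, C8, N4, N9, C6 and C5 make up a ring of five atoms. The product `C[C@:5]1(CO)[CH:8]=[N:4][NH:9][CH2:6]1` holds a new five-membered ring of three carbons and two adjacent nitrogens, and it carries no formal charges. In this ring, C5 is a quaternary carbon with a defined configuration as drawn, bearing the methyl and hydroxymethyl groups, while C8 keeps its hydrogen and N9 keeps its hydrogen. On geometries from B3LYP-D3(BJ)/def2-SVP throughout: electronic energies in the gas phase, with barriers from the separated molecules. At B3LYP/def2-SVP this step's barrier is 13.1 kcal/mol, at B3LYP-D3(BJ)/def2-SVP 6.9 kcal/mol: a move by -6.2 kcal/mol. Of its class 173 steps are computed alike: for them that move has a median of -6.6 kcal/mol, and eight of ten lie between -7.9 kcal/mol and -5.7 kcal/mol: this step lies inside that span. A next step of this class computed alike: its barrier at B3LYP/def2-SVP plus the class's median, give or take 1.3 kcal/mol, is what to expect at B3LYP-D3(BJ)/def2-SVP: it held in eight of ten or more of these steps. For this step the sum is 6.5 kcal/mol and the barrier at B3LYP-D3(BJ)/def2-SVP 6.9 kcal/mol: 0.4 kcal/mol apart, within the allowance.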